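Here is our case for today: `C[C:2]1=[C:4](c2ccccc2)[C@@H:9]2CC[C@H:6]1[C:5]2=[O:3]>>C[C:2]1=[CH:6]CC[CH:9]=[C:4]1c1ccccc1.[C-:5]#[O+:3]`. Start on the left and read off what sits on each labelled atom. C2 carries a methyl group, C4 carries a phenyl group, and those two carbons share a double bond. Next to C4 stands C9, a bridgehead carbon with one hydrogen; next to C2 stands C6, the other bridgehead, also with one hydrogen. What joins the two bridgeheads? Three links: the alkene pair C4 and C2, a chain of two methylene groups, and the lone carbonyl carbon C5, which holds O3 as a ketone. Now count the rings. The carbonyl bridge and the alkene bridge make a five-membered ring, the carbonyl bridge and the methylene bridge make another, and the alkene bridge and the methylene bridge make a six-membered ring.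

Now look at the right-hand side. What has left? The one-carbon bridge: C5 and O3 stand alone as carbon monoxide. What remains is the six-membered ring, now with two double bonds, and the methyl and phenyl groups stay on their neighbouring carbons. C6 and C9 each keep their hydrogen, and the methylene pair still links them.

So which bonds have to change? C9-C5 breaks, and C6-C5 breaks. C9-C4 rises to a double bond, and C2-C6 rises to a double bond. C4-C2 drops to a single bond, and C5-O3 rises to a triple bond. Two bonds break and no new bond forms between separate atoms. How high is the climb from the ketone to the saddle point on the way to these two products?

Energies are electronic, at B3LYP-D3(BJ)/def2-SVP; the barrier is counted from the minimum at the reactant end of the path; each number in a solvent rests on single points at the gas-phase geometries and is set against the gas phase; 0.5 kcal/mol or less counts as about the same. For this loss of carbon monoxide, the calculation finds a barrier of 36.2 kcal/mol in the gas phase. For acetonitrile, the conductor-like model raises the barrier by 2.1 kcal/mol; SMD raises it by 3.1 kcal/mol. For toluene, the conductor-like model raises the barrier by 1.2 kcal/mol; SMD raises it by 2.4 kcal/mol. Of the two solvents in the conductor-like model, acetonitrile gives the higher barrier, by 0.9 kcal/mol. The charges are IAO charges. The labelled atoms are, as drawn, the alkene carbons C2 and C4, the bridgehead carbons C6 and C9, and the carbonyl carbon C5 with its oxygen O3, and at them C9-C5 and C6-C5 break, C9-C4 and C2-C6 rise to double bonds, C4-C2 drops to a single bond and C5-O3 rises to a triple bond. At the transition state the labelled atoms bear 0.45 e less charge, signs aside, than at the reactant end of the path. Of every 100 of the 7,221 steps computed alike whose labelled atoms bear over 0.10 e less charge, signs aside, at the transition state, acetonitrile in the conductor-like model lowers the barrier in 31, leaves it about the same in 37 and raises it in 32: this step is one of the 32 with the higher barrier; in SMD acetonitrile raises this step's barrier.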